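Seeing `Cl[C:4]1=[CH:3][CH:2]=[CH:7]C1.FC(F)C[CH:8]=[O:9]>>FC(F)C[C@@H:8]1[C@H:7]2C[C@:4](Cl)([CH:3]=[CH:2]2)[O:9]1`, the forecaster reasoned that an aldehyde carbonyl would be slow to react with a diene with no catalyst to help. As drawn, from left to right, this step is a hetero-Diels-Alder reaction of a diene with a heterodienophile. Partner A is `Cl[C:4]1=[CH:3][CH:2]=[CH:7]C1`, which bears C2, C3, C4 and C7, and partner B is `[O:9]=[CH:8]CC(F)F`, which bears C8 and O9.

The drawing tells us which bonds have to change. Two bonds form, C7-C8 and C4-O9. C8-O9 drops to a single bond, C7-C2 and C3-C4 drop to single bonds, and C2-C3 rises to a double bond. The chlorine stays on C4, the difluoroethyl chain stays on C8, and the ring methylene ends up as a bridge between C4 and C7.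

The forecaster thought the chlorine on C4 would help the oxygen add to that carbon. It reasoned that the difluoromethyl group would pull electron density away and make C8 readier for attack by C7. The forecaster concluded that these two effects would lower the barrier somewhat but that the step would stay hard going. The forecaster expected C7 to attack the carbonyl carbon and expected C7-C8 to be the shorter of the two new contacts at the transition state. It reasoned that C4-O9 would trail because the oxygen should be the less reactive end of the carbonyl and C4 should be encumbered by its chlorine. The forecaster judged that the step would release a moderate amount of energy, and it concluded that the transition state would sit near the middle of the path.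

Now to the calculation, starting with the geometry. The optimised saddle point has a single imaginary frequency of 478i cm-1. On the carbon side, the structure shows a C7-C8 distance of 1.90 Å at the transition state. The forecast of 2.10 Å for C7-C8 turned out 0.20 Å too long. The oxygen side of the new ring shows a C4-O9 distance of 2.15 Å. The forecast of 2.45 Å for C4-O9 turned out 0.30 Å too long. Both contacts still have some closing to do, and the finished product has a C7-C8 distance of 1.57 Å at the product end of the path and a C4-O9 distance of 1.45 Å.

Distances alone leave open how far each bond has really come. For that question, by bond order is meant the Wiberg bond order in the IAO basis, by charge the IAO charge, at B3LYP-D3(BJ)/def2-SVP. The saddle point has C7-C8 with a bond order of 0.55 at the transition state and C4-O9 with a bond order of 0.28. C7-C8 has made 57% of its change in bond order, and C4-O9 has made 30% of its change in bond order. The two forming bonds have made 44% of their change in bond order on average. The blind forecast that the transition state would be central holds: the transition state is central. As for the sequence, along the path C4-O9 lags behind C7-C8, and along the path the bonds change in one stage. The motion across the saddle point tells the same kind of thing in its own terms. Of the stretching of the two forming bonds in the imaginary mode, C7-C8 makes up 72%.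

The old bonds are on the move as well. Inside the ring of the diene the structure has C2-C3 with a bond order of 1.46 at the transition state, C7-C2 with a bond order of 1.30 and C3-C4 with a bond order of 1.39. The carbonyl shows C8-O9 with a bond order of 1.38.

Next comes the charge, which passes from one molecule to the other. Partner A has given up 0.30 e of charge at the transition state, and partner B has taken up 0.30 e of charge at the transition state. Atom by atom, the carbonyl carbon carries 0.27 e on C8 at the reactant end of the path, then 0.15 e on C8 at the transition state. Its oxygen carries -0.38 e on O9 at the reactant end of the path, then -0.51 e on O9 at the transition state. The frontier orbitals are worth a look at this point. The gap from the HOMO of partner A to the LUMO of partner B at B3LYP-D3(BJ)/def2-SVP, 4.8 eV, is smaller than the gap from the HOMO of partner B to the LUMO of partner A at B3LYP-D3(BJ)/def2-SVP, 6.7 eV.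

Energy comes last. The level is ωB97M-V/def2-TZVP//B3LYP-D3(BJ)/def2-SVP in the gas phase, the energies are given in electronic energy and a barrier is counted from the separated molecules, unless something else is named. Over the whole step the calculation has a reaction energy of -14.8 kcal/mol in electronic energy between the separate, relaxed molecules of the two sides at ωB97M-V/def2-TZVP//B3LYP-D3(BJ)/def2-SVP in the gas phase. The price of the climb can be split into bending the two molecules into shape and the attraction between them once they are bent. The 22.3 kcal/mol of electronic energy to distort partner A, the 19.1 kcal/mol of electronic energy to distort partner B and the electronic interaction energy of -27.1 kcal/mol between them add up to the barrier of 14.3 kcal/mol in electronic energy above the separated molecules at B3LYP-D3(BJ)/def2-SVP in the gas phase. With the energies of the main method, the climb comes out as a barrier that comes to 18.9 kcal/mol in electronic energy above the separated molecules at ωB97M-V/def2-TZVP//B3LYP-D3(BJ)/def2-SVP in the gas phase. The blind forecast of 25.0 kcal/mol for the barrier in electronic energy above the separated molecules at ωB97M-V/def2-TZVP//B3LYP-D3(BJ)/def2-SVP in the gas phase turned out 6.1 kcal/mol too high.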